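`O=[N+]([O-])/[CH:9]=[CH:8]/[CH:6]=[CH2:2].CC(=O)OC[CH:4]=[O:3]>>CC(=O)OC[C@@H:4]1[C@@H:9]([N+](=O)[O-])[CH:8]=[CH:6][CH2:2][O:3]1`

`O=[N+]([O-])/[CH:9]=[CH:8]/[CH:6]=[CH2:2].FC(F)[CH:4]=[O:3]>>O=[N+]([O-])[C@H:9]1[CH:8]=[CH:6][CH2:2][O:3][C@@H:4]1C(F)F`

One class holds both reactions shown: taken from left to right as drawn, either one is a hetero-Diels-Alder reaction of a diene with a heterodienophile.

Both the acetoxymethyl member and the difluoromethyl member have the same diene on the left-hand side: the carbon chain C2, C6, C8, C9, with double bonds C6-C2 and C9-C8 and a nitro group on C9. Beside it stands an aldehyde in which C4 is doubly bonded to O3. The right-hand side of each reaction is one molecule, a six-membered ring made up of C4, C9, C8, C6, C2 and O3. In both reactions C9-C4 forms and C2-O3 forms, two new bonds that link the two molecules of the left-hand side. No bond breaks. C4-O3 drops to a single bond, C9-C8 drops to a single bond, C6-C2 drops to a single bond, and C8-C6 rises to a double bond. One group differs between the members: in the acetoxymethyl member it is a methylene carbon carrying an acetoxy group, in the difluoromethyl member a carbon carrying two fluorine atoms and one hydrogen. This group stands directly on C4, an atom whose bonds change: on the left-hand side C4 is the aldehyde carbon, on the right-hand side the ring carbon between O3 and C9.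

For both members the reaction energy is taken between the separate, relaxed molecules of the two sides, right-hand side less left-hand side; two reaction energies within 1.0 kcal/mol of each other are too close to call; otherwise the more negative one is named as the lower; only the level changes; the reaction energies stay electronic and in the gas phase; at neither level is a structure relaxed again: reactants and products stand as optimised at B3LYP-D3(BJ)/def2-SVP.

At B3LYP-D3(BJ)/def2-SVP the acetoxymethyl member shows a reaction energy of -27.3 kcal/mol, the difluoromethyl member one of -31.3 kcal/mol: a difference of 4.0 kcal/mol, and the difluoromethyl member lies lower.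

Taken at ωB97M-V/def2-TZVP, the reaction energy is -27.4 kcal/mol in the acetoxymethyl member's case and -30.7 kcal/mol in the difluoromethyl member's; the difluoromethyl member's reaction energy is the lower of the two, by 3.3 kcal/mol.

The difference, the difluoromethyl member's reaction energy less the acetoxymethyl member's, is itself a reaction energy: that of a formal exchange, the difluoromethyl member's reaction run forwards and the acetoxymethyl member's run backwards.

The acetoxymethyl member's reaction energy shifts by -0.1 kcal/mol between B3LYP-D3(BJ)/def2-SVP and ωB97M-V/def2-TZVP; the difluoromethyl member's shifts by +0.6 kcal/mol; the difference was -4.0 kcal/mol and becomes -3.3 kcal/mol: a change of 0.7 kcal/mol.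

Within the class (1,499 counted pairs from 1,358 reactions), 0.5 kcal/mol is the median size of a difference's change, 1.3 kcal/mol that of a reaction energy's shift; in eight pairs out of ten the change is 1.3 kcal/mol or less; for the 1,075 pairs that can be ranked at B3LYP-D3(BJ)/def2-SVP, the ranking at ωB97M-V/def2-TZVP is the same in 960, reversed in 2 and too close to call in 113; this pair is one of the pairs counted for the class.

Looking ahead to the next pair of this class, the difference at B3LYP-D3(BJ)/def2-SVP serves as the estimate at ωB97M-V/def2-TZVP, to within 1.3 kcal/mol eight times out of ten; the lower member stays the lower in 960 of 1,075 pairs that can be ranked; for a single reaction energy the median shift is 1.3 kcal/mol: at least twice a difference's 0.5 kcal/mol; agreement between the two settings is counted; the accuracy of either level is a separate matter.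

Held against that rule, this pair's difference changes by 0.7 kcal/mol, within the rule's 1.3 kcal/mol; the ranking is the same both times: the difluoromethyl member lies lower at B3LYP-D3(BJ)/def2-SVP and at ωB97M-V/def2-TZVP.

How often such an estimate holds was counted on some computed cases of the class; for further cases it may hold less often.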